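`CS[C@@H]1C[C@:9]2(C)[N:8]=[CH:5][C@H:7]1[N:3]=[N:4]2`

C9-N4 and N3-C7 are the two bonds at stake in `CS[C@@H]1C[C@:9]2(C)[N:8]=[CH:5][C@H:7]1[N:3]=[N:4]2>>CS[C@@H]1C[C:9](C)=[N:8][CH:5]=[CH:7]1.[N:3]#[N:4]`. Both break, and no bond forms between atoms that start out unbonded.

The step drawn here, read from left to right, is a retro-Diels-Alder loss of dinitrogen from the bicyclic adduct of an azine and an alkene.

What is the molecule that holds these bonds? `CS[C@@H]1C[C@:9]2(C)[N:8]=[CH:5][C@H:7]1[N:3]=[N:4]2` is a neutral bicyclic molecule with C9 and C7 as its two bridgehead atoms. Three bridges of two atoms each run between them: N4 and N3, joined by a double bond; N8 and C5, joined by a double bond; and a two-carbon bridge made of a methylene group on C9 and a methine carbon on C7. Any two of these bridges close a six-membered ring.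

What sits on the atoms that react? C9 bears a methyl group and no hydrogen; its other neighbours are N4, N8 and the methylene group. C7 bears one hydrogen; its other neighbours are N3, C5 and the methine carbon. That methine carbon carries a methylthio group, which places this group on a direct neighbour of C7. C5 bears one hydrogen. N3, N4 and N8 carry no substituent.

What comes away, and what remains? N3 and N4 leave as `[N:3]#[N:4]`, dinitrogen, and N4-N3 rises to a triple bond. What remains is `CS[C@H]1[CH:7]=[CH:5][N:8]=[C:9](C)C1`, a six-membered ring of N8, C9, the methylene group, the methine carbon, C7 and C5.

What changes inside that ring? C9-N8 rises to a double bond. C7-C5 rises to a double bond. C5-N8 drops to a single bond, and it now joins the two new double bonds into one chain of four atoms, running from C9 through N8 and C5 to C7.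

What passes through unchanged? The methyl group stays on C9, and C5 and C7 each keep their hydrogen. The two-carbon bridge becomes part of the new ring with its methylthio group in place, and none of its bonds changes as drawn. The methine carbon is a stereocentre on both sides of the arrow, whereas C9 and C7 are stereocentres in the reactant alone.

Energies are electronic, at B3LYP-D3(BJ)/def2-SVP in the gas phase, counted from the minimum at the reactant end of the path; how far a bond has come means the share made of its change in Wiberg bond order between the path's two ends. 5.9 kcal/mol up to the saddle point, -38.0 kcal/mol from end to end of the path. At the saddle point C9-N4 measures 1.79 Å (bond order 0.59) and N3-C7 measures 1.83 Å (bond order 0.58). There the two breaking bonds have come 36% of their way on the mean; in its class, 376 steps computed alike, the median is 39% and eight of ten lie between 36% and 42%: this step lies at the lower edge of that span, within a point of its end. Halved at the median of their reaction energies, -35.3 kcal/mol, these steps show a median of 38% at the saddle points of the more downhill half and of 39% in the other half: within a point of each other: in this class the two halves do not part; this step is of the more downhill half. Beside two other classes computed alike, from the most downhill on, each with its median reaction energy and the median of how far the bonds have come at its saddle points: this step's class, 376 steps: -35.3 kcal/mol, 39%; a [4+2] cycloaddition of an alpha-oxoketene with a carbonyl compound to a 1,3-dioxin-4-one, 179 steps: -23.6 kcal/mol, 23%; a 1,5-shift of a silyl group between the two oxygens of a silyl enol ether of a 1,3-dicarbonyl compound, 49 steps: +0.7 kcal/mol, 50%. In this step's class the bonds have come within 3 points of the class's median in eight of ten or more of the steps: so much to allow for on a next step of the class.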